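`CC(=O)[CH:8]=[N+:3]=[N-:1].C[C:4]#[CH:2]`

Five reacting atoms, C8, N3, N1, C2 and C4, form the ring at the saddle point of the step `CC(=O)[CH:8]=[N+:3]=[N-:1].C[C:4]#[CH:2]>>CC(=O)[C@@H:8]1[N:3]=[N:1][CH:2]=[C:4]1C`. As drawn, from left to right, this step is a 1,3-dipolar cycloaddition of a diazo compound to an alkyne. In the diazo compound as drawn, C8 carries the carbonyl group and a hydrogen and is joined to N3, which is joined to the terminal N1. In the alkyne, C4 carries the methyl group and C2 carries a hydrogen. Two bonds form, C8-C4 and N1-C2, and they close a five-membered ring in the product. C8-N3, drawn double on the left, drops to a single bond. C4-C2, drawn triple on the left, is a double bond on the right.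

The saddle point and the minima on both sides were optimised at B3LYP-D3(BJ)/def2-SVP, and every other level in this discussion is a single point on those structures. How high is the barrier, and what is the reaction energy? How far do these two numbers differ from level to level? As a convention for what comes next, unless something else is named, an energy here is an electronic energy at B3LYP-D3(BJ)/def2-SVP in the gas phase and a barrier is counted from the separated molecules. The calculation gives a 15.7 kcal/mol barrier at B3LYP-D3(BJ)/def2-SVP in the gas phase, in electronic energy, above the separated molecules. For the reaction as a whole, it yields a -46.6 kcal/mol reaction energy at B3LYP-D3(BJ)/def2-SVP in the gas phase, in electronic energy, between the separate, relaxed molecules of the two sides. Each shift that comes next is counted against that barrier.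

Four further levels remain, taken one functional after the other, each functional with its two basis sets. The first pair opens with a 17.5 kcal/mol barrier at M06-2X/6-31G(d)//B3LYP-D3(BJ)/def2-SVP in the gas phase, in electronic energy, above the separated molecules. From B3LYP-D3(BJ)/def2-SVP to M06-2X/6-31G(d)//B3LYP-D3(BJ)/def2-SVP the barrier, counted from the separated molecules, rises by 1.8 kcal/mol; both barriers are in electronic energy in the gas phase. The same structures carry a -51.7 kcal/mol reaction energy at M06-2X/6-31G(d)//B3LYP-D3(BJ)/def2-SVP in the gas phase, in electronic energy, between the separate, relaxed molecules of the two sides. The second member of that pair comes to a 19.6 kcal/mol barrier at M06-2X/6-311+G(d,p)//B3LYP-D3(BJ)/def2-SVP in the gas phase, in electronic energy, above the separated molecules. From B3LYP-D3(BJ)/def2-SVP to M06-2X/6-311+G(d,p)//B3LYP-D3(BJ)/def2-SVP the barrier, counted from the separated molecules, rises by 3.9 kcal/mol; both barriers are in electronic energy in the gas phase. The reaction itself comes out with a -45.8 kcal/mol reaction energy at M06-2X/6-311+G(d,p)//B3LYP-D3(BJ)/def2-SVP in the gas phase, in electronic energy, between the separate, relaxed molecules of the two sides.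

The second pair opens with an 18.9 kcal/mol barrier at ωB97X-D/def2-SVP//B3LYP-D3(BJ)/def2-SVP in the gas phase, in electronic energy, above the separated molecules. From B3LYP-D3(BJ)/def2-SVP to ωB97X-D/def2-SVP//B3LYP-D3(BJ)/def2-SVP the barrier, counted from the separated molecules, rises by 3.2 kcal/mol; both barriers are in electronic energy in the gas phase. The reaction here stands at a -52.9 kcal/mol reaction energy at ωB97X-D/def2-SVP//B3LYP-D3(BJ)/def2-SVP in the gas phase, in electronic energy, between the separate, relaxed molecules of the two sides. The last of the four levels comes to a 22.3 kcal/mol barrier at ωB97X-D/def2-TZVP//B3LYP-D3(BJ)/def2-SVP in the gas phase, in electronic energy, above the separated molecules. From B3LYP-D3(BJ)/def2-SVP to ωB97X-D/def2-TZVP//B3LYP-D3(BJ)/def2-SVP the barrier, counted from the separated molecules, rises by 6.6 kcal/mol; both barriers are in electronic energy in the gas phase. For the reaction, the calculation ends with a -46.6 kcal/mol reaction energy at ωB97X-D/def2-TZVP//B3LYP-D3(BJ)/def2-SVP in the gas phase, in electronic energy, between the separate, relaxed molecules of the two sides.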